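The bonds to be made in `FC(F)(F)[C:6]([CH:5]=[C:4]=[O:8])=[O:9].C1COC([CH:7]=[O:1])O1>>FC(F)(F)[C:6]1=[CH:5][C:4](=[O:8])[O:1][C@H:7](C2OCCO2)[O:9]1` are O9-C7 and C4-O1, and no bond is broken outright. As drawn, from left to right, this step is a [4+2] cycloaddition of an alpha-oxoketene with a carbonyl compound to a 1,3-dioxin-4-one.

The four-atom unit is the ketene `[O:8]=[C:4]=[CH:5][C:6](=[O:9])C(F)(F)F`, read along the chain O9, C6, C5, C4. O9 is the oxygen of a ketone carbonyl at C6. C5 is the methine carbon between C6 and C4, and C4 is the central carbon of the ketene, with O8 as its terminal oxygen. The two-atom unit is the aldehyde `[O:1]=[CH:7]C1OCCO1`, with C7 as the carbonyl carbon and O1 as its oxygen.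

The drawn ends give the account of the bonds. O9 gains a new bond to C7, and O1 gains a new bond to C4. C7-O1 drops to a single bond, and so does O9-C6. C5-C4 drops to a single bond as well, while C6-C5 rises to a double bond. In the product, `[O:8]=[C:4]1[CH:5]=[C:6](C(F)(F)F)[O:9][C@@H:7](C2OCCO2)[O:1]1`, O8 stands on C4 as a carbonyl oxygen. The product holds a six-membered ring. Its ring atoms, taken in sequence, are C6, C5, C4, O1, C7 and O9.

The groups at the reacting atoms are these. C6 bears a trifluoromethyl group, and that group stays on C6 in the product, where the same carbon also holds O9 and the double bond to C5. C5 bears one hydrogen on both sides of the arrow. C4 carries nothing beyond O8 and C5 in the ketene, and in the product it also holds O1, as the carbonyl carbon of a cyclic ester group. C7 bears one hydrogen and a dioxolane ring, attached through the ring carbon that stands between the two ring oxygens. The dioxolane is a five-membered ring of three carbons and two oxygens, and none of its bonds appears among those that change. In the product C7 holds O1, O9, the hydrogen and the dioxolane ring, and it is drawn as a stereocentre with one configuration.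

How far a bond has come means the share that it has made of its change in Wiberg bond order between the path's two ends; energies are electronic, at B3LYP-D3(BJ)/def2-SVP, in the gas phase, counted from the complex of the two partners. The step has a barrier of 1.7 kcal/mol and a reaction energy of -26.3 kcal/mol. The saddle point has O9-C7 at 2.13 Å (bond order 0.19) and C4-O1 at 2.05 Å (bond order 0.23). On the mean the two forming bonds have come 20% of their way at the saddle point; the 136 steps of its class computed alike show a median of 24%, eight of ten between 19% and 32%: this step lies at the lower edge of that span, within a point of its end. These steps split at their median reaction energy, -22.6 kcal/mol: the more downhill half has its saddle points at a median of 22%, the other half at 27%: in this class the bonds have come less far at the saddle points of the more downhill steps; this step is of the more downhill half. Three classes, computed alike and ordered by their median reaction energies, each with that median and, behind it, the median of how far the bonds have come at its saddle points: a 1,3-dipolar cycloaddition of a nitrile oxide to a thiocarbonyl group, 64 steps: -35.4 kcal/mol, 23%; this step's class, 136 steps: -22.6 kcal/mol, 24%; a cheletropic loss of carbon monoxide from a cyclic ketone to a diene, 386 steps: +28.9 kcal/mol, 58%. A next step of this step's class has 8 points to allow for around the class's median: eight of ten or more of its steps keep within that; less far the more downhill that next step is. At the more reliable ωB97M-V/def2-TZVP the median reaction energy for the 1,3-dipolar cycloaddition of a nitrile oxide to a thiocarbonyl group would be about -45 kcal/mol in place of -35.4 kcal/mol.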